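Start with the drawing: `CC[S@@+:4]([CH-:5]C)[CH2:3][CH3:9]>>CC[S:4][CH2:5]C.[CH2:3]=[CH2:9]`. What sits on the reacting atoms? C5 bears a methyl group and a formal negative charge, and S4, the sulfur bonded to it, bears a formal positive charge. An ethyl group is bonded to S4 through C3, and its methyl end, C9, holds the hydrogen H9. The step drawn here, read from left to right, is an alpha',beta elimination of a free sulfonium ylide over five centres, the ylide carbon taking the beta hydrogen, giving an alkene and a sulfide. What do you have on the left? One molecule, the ylide `C[CH-:5][S+:4](CC)[CH2:3][CH3:9]`. And on the right? Two molecules: the sulfide `CC[S:4][CH2:5]C`, which is diethyl sulfide, and the alkene `[CH2:3]=[CH2:9]`, which is ethene. Which bond is new on the product side? H9-C5 forms, and C5 there carries two hydrogens. Which bonds are gone? H9-C9 breaks and C3-S4 breaks. C3-C9 rises to a double bond, the one you see in ethene. Where are the formal charges on the right? Both are gone: S4 is the neutral sulfur of the sulfide. Both reaction energies are taken between the separate, relaxed molecules of the two sides, the reactant side's energy being taken off the product side's; the class is one in which one molecule becomes two; the level is B3LYP-D3(BJ)/def2-SVP in the gas phase, for geometries and harmonic frequencies too; each species counts as an ideal gas at 1 atm, 298.15 K. The correction of this step is -10.6 kcal/mol: its reaction energy is -30.0 kcal/mol in electronic energy and -40.6 kcal/mol in free energy. One molecule ends as two, so vibration has turned into free motion: the entropy term alone comes to -9.8 kcal/mol; beside the entropy term stands -0.8 kcal/mol of zero-point energy and thermal enthalpy. Class aside, over 8,144 computed steps in which one molecule becomes two, none larger than 24 non-hydrogen atoms, the corrections have their median at -15.1 kcal/mol; -17.1 kcal/mol to -13.3 kcal/mol holds four in five; so a step of no known class is estimated by its electronic reaction energy less 15.1 kcal/mol, with 2.0 kcal/mol as the margin. The margin is too narrow for some kinds of splitting, though, which take off about 18 kcal/mol. Narrowed to this class (50 counted steps) the median correction is -12.9 kcal/mol and four in five fall between -13.6 kcal/mol and -11.8 kcal/mol; this step lies over that range. Knowing the class sharpens the estimate: take 12.9 kcal/mol off the electronic reaction energy of a further step to reach the one in free energy, margin 1.1 kcal/mol, that range's farthest reach from its median; both margins are on the correction between the two kinds of energy, neither on the level's own error. The coarser rule, worked on this step, gives -45.1 kcal/mol where the calculation has -40.6 kcal/mol: 4.5 kcal/mol apart, outside the coarser rule's margin of 2.0 kcal/mol. With the class known, -30.0 kcal/mol less 12.9 kcal/mol comes to -42.9 kcal/mol, which leaves 2.3 kcal/mol to the computed -40.6 kcal/mol, outside the class's margin of 1.1 kcal/mol; the nearer estimate is the class's.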